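`COc1cccc(F)c1CNc1c[cH:4][c:6](-[c:3]2[c:8]([CH3:1])ncc[cH:10]2)[c:5]2n1cn[n:9]2`

Look first at C3-C6, the single bond that carries all the motion here. You can see it in the middle of this drawing: `COc1cccc(F)c1CNc1c[cH:4][c:6](-[c:3]2[c:8]([CH3:1])ncc[cH:10]2)[c:5]2n1cn[n:9]2`. The neural network potential OrbMol v2 supplied energies and structures.

Now read outward from that bond. C3 sits in a pyridine, a six-membered ring with one nitrogen, and that nitrogen is bonded to C8. C6 sits in a six-membered ring fused to a five-membered ring holding three nitrogens, one of them N9, which is bonded to C5. At the far end of the fused system you find an amine nitrogen, then a methylene group, then a benzene ring carrying a methoxy group and a fluorine. That tail lies well away from the moving part, and you can leave it in the background. Of the four atoms beside the axis, C8 bears a methyl group, C10 bears a hydrogen, C5 belongs to a fused ring and C4 bears a hydrogen. Find these hydrogens too, each named after its carbon: H1 belongs to the methyl group, H4 to C4 and H10 to C10.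

What kind of motion is this? The step is a turn around the bond between two aromatic rings, through the flat form. Start and end are drawn alike, and no bond forms or breaks along the way. Only this passage was computed, not the one that brings C8 past C5.

The drawing leaves several things open, so ask them in order. How far do the ring planes lean at each stage? Which atoms pass each other? How near do they come? Does the axis stretch? How tall is the barrier?

Take the shape first. The angle between the two ring planes goes from about 50° at the outset to 0° at the top and to about 50° at the finish. At the top C8 faces C4 and C10 faces C5. The torsion C8-C3-C6-C5 is 180° at the top.

Now inspect the two edges of the passing rings. Where C8 passes C4, H1···H4 closes to 1.96 Å at the top. On the edge where C10 faces C5, the closest contact at the top is H10···N9 at 2.02 Å.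

Next, turn to the axis and the ring attached at C6. At the outset C3-C6 is 1.48 Å, at the top 1.50 Å, at the finish 1.48 Å. At the top the angle C3-C6-C4 comes to 125°; it is 124° at the outset and 124° at the finish.

Last come the energies, and you need their reference point. Barriers count from the starting minimum, as gas-phase electronic energy. The path from outset to finish crosses a saddle point 5.8 kcal/mol above the start. The barrier belongs to one starting conformer. Does the finish end up apart from the outset? End minus start is 0.1 kcal/mol, too little to call one the lower. One word remains on where these figures come from. The potential was fitted to ωB97M-V/def2-TZVPD.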